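The structure is `O=c1[nH]c2ncc(-c3ccc4[nH]ccc4c3)nc2n1[CH2:3][CH:7]1[CH2:2][CH2:5][CH2:6][CH2:1][CH2:4]1`. At its far end stands an indole, whose benzene ring is bonded to a carbon of a pyrazine ring. That pyrazine is fused to a cyclic urea, whose carbonyl carbon lies between a nitrogen bearing hydrogen and a nitrogen bearing the methylene C3. From there the chain reaches C7, the branching carbon of the saturated ring C7-C4-C1-C6-C5-C2. The aromatic rings and the urea sit beyond C3, and the moving part is this saturated ring alone. What happens here is a cyclohexane ring leaving its chair. Which chair does the ring leave, the one with C3 equatorial or the one with C3 axial? What shape does it reach, and how does its pucker change on the way? What energy does the step demand, and does the path continue to the other chair? The chair is the one in which C3 on C7 is equatorial. The ring starts as a chair and ends as a twist-boat. The total pucker of the ring goes from 0.57 Å in the chair to 0.58 Å at the saddle point and to 0.78 Å in the twist-boat. Read each energy as a gas-phase electronic energy and each barrier as the height above the first minimum. Trained on ωB97M-V/def2-TZVPD data, the neural network potential OrbMol v2 supplied geometries and energies; only one starting conformer was followed. The path crosses a saddle point 11.4 kcal/mol above the start. Counted from the start, the final form is 5.7 kcal/mol higher. The twist-boat then faces a barrier of 5.7 kcal/mol for the way back. The step stops short of the other chair, which was not computed.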